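Read the drawing before anything else: `COC[C:6]#[C:3][C@@H:1](C)[O:5][S:7]C>>COC[C:6](=[C:3]=[CH:1]C)[S@:7](C)=[O:5]`. Which groups sit at the reacting atoms? C1 carries a methyl group and a hydrogen, and it is bound to O5 and C3. O5 is bound to S7, and S7 carries a methyl group. C6 carries the methoxymethyl group and is triply bound to C3.

As drawn, from left to right, this step is a [2,3]-sigmatropic rearrangement of a propargylic sulfenate to an allenyl sulfoxide.

What must change? In the drawing, C6-S7 forms and C1-O5 breaks. C6-C3 drops to a double bond, C3-C1 rises to a double bond, and O5-S7 rises to a double bond. At the transition state the reacting atoms form a ring of five atoms.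

The drawing holds no energy, however. Does the step release any? The forecaster reasoned that the polarized sulfur-oxygen bond of the sulfoxide and the new carbon-sulfur bond should outweigh the linkage they replace. It expected the allene to cost energy, along with the carbon-oxygen bond lost on a secondary carbon. The forecaster concluded that the step should release energy overall. And how hard is the passage? The forecaster thought the five-membered arrangement would be geometrically easy. It reasoned that the sulfur lone pair should engage the alkyne readily and that the forming bond should assist the breaking one.

A number means little until its terms are fixed. The setting, unless another is named: electronic energy, ωB97M-V/def2-TZVP//B3LYP-D3(BJ)/def2-SVP, the gas phase, with a barrier measured from the reactant at its lowest located minimum.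

How high, then, is the saddle point? The calculation gives a barrier of 19.9 kcal/mol in electronic energy above the reactant at its lowest located minimum at ωB97M-V/def2-TZVP//B3LYP-D3(BJ)/def2-SVP in the gas phase. As to the climb, the blind forecast of 16.0 kcal/mol for the barrier in electronic energy above the reactant at its lowest located minimum at ωB97M-V/def2-TZVP//B3LYP-D3(BJ)/def2-SVP in the gas phase lies 3.9 kcal/mol under the calculated value.

Is that bare figure the one to trust? Zero-point energy has to be asked about next, and with it comes a barrier of 18.5 kcal/mol in electronic energy with zero-point energy above the reactant at its lowest located minimum at ωB97M-V/def2-TZVP//B3LYP-D3(BJ)/def2-SVP in the gas phase. Enthalpy brings a barrier of 18.2 kcal/mol in enthalpy above the reactant at its lowest located minimum at ωB97M-V/def2-TZVP//B3LYP-D3(BJ)/def2-SVP in the gas phase. Free energy, treated harmonically, brings a barrier of 19.7 kcal/mol in free energy (harmonic, 1 atm) above the reactant at its lowest located minimum at ωB97M-V/def2-TZVP//B3LYP-D3(BJ)/def2-SVP in the gas phase.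

Are soft vibrations safe in that treatment? The treatment of low modes after Grimme gives each vibration an entropy between that of a harmonic oscillator and that of a free rotor, closer to the rotor the softer the vibration, while zero-point energy and enthalpy stay harmonic. Under it the saddle point stands at a barrier of 19.0 kcal/mol in free energy (low modes after Grimme, 1 atm) above the reactant at its lowest located minimum at ωB97M-V/def2-TZVP//B3LYP-D3(BJ)/def2-SVP in the gas phase.

The standard state remains to be checked. The other choice yields a barrier of 19.7 kcal/mol in free energy (harmonic, 1 M) above the reactant at its lowest located minimum at ωB97M-V/def2-TZVP//B3LYP-D3(BJ)/def2-SVP in the gas phase and a barrier of 19.0 kcal/mol in free energy (low modes after Grimme, 1 M) above the reactant at its lowest located minimum at ωB97M-V/def2-TZVP//B3LYP-D3(BJ)/def2-SVP in the gas phase.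

Where does the step lead? It has a reaction energy that comes to -2.5 kcal/mol in electronic energy between the minima at the two ends of the path at ωB97M-V/def2-TZVP//B3LYP-D3(BJ)/def2-SVP in the gas phase. The calculation also holds a reaction energy that comes to -2.6 kcal/mol in electronic energy between the reactant and the product, each at its lowest located minimum at ωB97M-V/def2-TZVP//B3LYP-D3(BJ)/def2-SVP in the gas phase. Beside these stands a reaction energy that comes to 5.7 kcal/mol in electronic energy between the minima at the two ends of the path at B3LYP-D3(BJ)/def2-SVP in the gas phase. The blind forecast of -21.0 kcal/mol for the reaction energy in electronic energy between the reactant and the product, each at its lowest located minimum at ωB97M-V/def2-TZVP//B3LYP-D3(BJ)/def2-SVP in the gas phase lies 18.4 kcal/mol under the calculated value.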